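What are the molecules on each side of this step, and which bonds between the labelled atoms are gone or changed? In the reactant `O=[S:9]1(=O)[CH2:6][CH:4]=[CH:7][C@@H:3]1C1CCCC1`, a cyclopentyl group and a hydrogen sit on C3, two oxygens sit on S9, and C6 is a methylene group next to S9. The product side holds `O=[S:9]=O` and `C1CCC(/[CH:3]=[CH:7]\[CH:4]=[CH2:6])C1`. The step drawn here, read from left to right, is a cheletropic loss of sulfur dioxide from a 3-sulfolene to a diene. The reactant has a five-membered ring of four carbons and one sulfur. C3 is a stereocentre as drawn, and C4 and C7, with one hydrogen each, share the double bond of that ring. S9 has two bonds to carbon, C6-S9 and C3-S9, and both break. S9 and its two oxygens make up the first product. The second product is an open chain of the four carbons C3, C7, C4 and C6, with the cyclopentyl group on C3. C6-C4 rises to a double bond. C7-C3 rises to a double bond, drawn with the cyclopentyl group and C4 cis. C4-C7 drops to a single bond. C6 becomes a terminal methylene end, and C3 is no longer a stereocentre. The two levels differ in how the energy is computed, not in the structures: the geometries are those of B3LYP-D3(BJ)/def2-SVP; by reaction energy is meant the difference between the separate, relaxed molecules of the two sides; all energies are electronic energies in the gas phase. For this step the calculation gives a reaction energy of 17.3 kcal/mol at M06-2X/def2-TZVP and of 17.8 kcal/mol at ωB97M-V/def2-TZVP; that is a shift of +0.5 kcal/mol. Over 493 counted steps of this class, the shift has a median of +0.8 kcal/mol, eight of ten from +0.4 kcal/mol to +1.5 kcal/mol; among those counted, this step lies inside that span. Given a further step of the class, the estimate of the reaction energy at ωB97M-V/def2-TZVP is the value at M06-2X/def2-TZVP plus 0.8 kcal/mol, with a margin of 0.7 kcal/mol (how far that span reaches from its median); the margin tells how well the one level can stand in for the other in this class, not how accurate either is. On this step: 17.3 kcal/mol plus 0.8 kcal/mol gives 18.1 kcal/mol; the calculation at ωB97M-V/def2-TZVP has 17.8 kcal/mol; the difference, 0.3 kcal/mol, is inside the margin.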